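Question: which bonds change when this ketene meets this alkyne, how high is the barrier, and what margin belongs on a further reaction of the same class?

As drawn, `FC(F)(F)[C:3]([CH:7]=[C:4]=[O:5])=[O:1].Cl[C:10]#[CH:2]>>FC(F)(F)[c:3]1[cH:7][c:4](=[O:5])[cH:2][c:10](Cl)[o:1]1` carries a trifluoromethyl group on C3 and a chlorine atom on C10.

As drawn, from left to right, this step is a [4+2] cycloaddition of an alpha-oxoketene with an alkyne to a 4H-pyran-4-one.

One reactant, `[O:5]=[C:4]=[CH:7][C:3](=[O:1])C(F)(F)F`, holds a chain of five atoms beyond its trifluoromethyl group. O1 is double-bonded to C3, C3 is joined by a single bond to C7, C7 carries one hydrogen and is double-bonded to C4, and C4 is double-bonded to O5. C3 is therefore a carbonyl carbon whose other neighbours are the trifluoromethyl group and C7. C4 is the central carbon of the ketene unit, and it bears nothing beyond C7 and O5. The other reactant, `[CH:2]#[C:10]Cl`, is a terminal alkyne: C10 bears the chlorine atom, C2 bears the one hydrogen, and a triple bond joins the two carbons.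

Two bonds form in this step. O1-C10 joins the oxygen of the carbonyl group to the chlorine-bearing alkyne carbon, and C4-C2 joins the ketene carbon to the hydrogen-bearing alkyne carbon. No bond breaks as drawn. O1-C3 drops to a single bond. C3-C7 rises to a double bond. C7-C4 drops to a single bond. C10-C2 drops to a double bond. O5-C4 is drawn as a double bond on both sides of the arrow.

The product, `[O:5]=[c:4]1[cH:2][c:10](Cl)[o:1][c:3](C(F)(F)F)[cH:7]1`, is a six-membered ring of five carbon atoms and one oxygen atom. The ring runs O1, C3, C7, C4, C2, C10 and back to O1. C3 now bears the trifluoromethyl group, C10 bears the chlorine atom, C7 and C2 bear one hydrogen each, and C4 bears O5 outside the ring.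

In this class two molecules meet at the saddle point; level, geometries and harmonic frequencies: B3LYP-D3(BJ)/def2-SVP; ideal gases, 298.15 K, 1 atm each; barriers count from the separated molecules.

The Gibbs free energy of activation is the electronic barrier plus the changes in zero-point energy and thermal enthalpy, plus the entropy term, which is minus the temperature times the change in entropy.

The barrier goes from 13.2 kcal/mol in electronic energy to 24.8 kcal/mol in free energy: by +11.6 kcal/mol.

Two molecules become one unit at the saddle point, so free motion turns into vibration: the entropy term alone comes to +11.6 kcal/mol.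

Over 239 counted reactions of the class: a median of +12.7 kcal/mol, +11.4 kcal/mol to +13.9 kcal/mol for four in five; here it lies inside that range.

A margin of 1.3 kcal/mol around the electronic barrier plus 12.7 kcal/mol took in at least four in five of these reactions: keep it for a further reaction.

This reaction's own sum, 25.9 kcal/mol, misses the computed 24.8 kcal/mol by 1.1 kcal/mol: inside the margin. B3LYP-D3(BJ)/def2-SVP puts this step's electronic barrier too low: on the same geometries ωB97M-V/def2-TZVP gives 21.2 kcal/mol.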